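`C[C:7](=[O:2])[C@@H:1](c1ccncc1)[SiH3:5]`

The question is what happens to the barrier of the silyl shift from carbon to oxygen when the group on C1 is changed from (trimethylsilyl)methyl to 4-pyridyl. In both members C1 bears the silyl silicon Si5 and is joined to the carbonyl carbon C7, which bears O2 and a methyl group. The 4-pyridyl member is drawn as `C[C:7](=[O:2])[C@@H:1](c1ccncc1)[SiH3:5]>>C/[C:7]([O:2][SiH3:5])=[CH:1]\c1ccncc1`. The (trimethylsilyl)methyl member is drawn as `C[Si](C)(C)C[C@@H:1]([C:7](C)=[O:2])[SiH3:5]>>C[Si](C)(C)C/[CH:1]=[C:7](\C)[O:2][SiH3:5]`. In this step Si5-O2 forms and Si5-C1 breaks, while C1-C7 rises to a double bond and C7-O2 drops to a single bond. The change sits on C1, an atom that loses a bond. In the 4-pyridyl member a ring carbon opposite the ring nitrogen is bonded directly to C1; in the other member a methylene carbon stands between C1 and the trimethylsilyl silicon.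

Wherever charges come up, by bond order is meant the Wiberg bond order in the IAO basis, by charge the IAO charge, at B3LYP-D3(BJ)/def2-SVP. The forecaster reasoned that C1 would carry negative charge at the transition state with Si5-C1 stretched. It reasoned that a group on C1 able to accept that charge would bring the barrier down. The forecaster expected the 4-pyridyl ring to draw charge out of C1 and to conjugate with the new C1-C7 double bond. The forecaster judged that the saturated (trimethylsilyl)methyl group would offer none of this. The forecaster expected the 4-pyridyl member to have the lower barrier and it also guessed the size of the gap.

What follows is electronic energy at ωB97M-V/def2-TZVP on geometries from B3LYP-D3(BJ)/def2-SVP in the gas phase wherever nothing else is named, with each barrier counted from the reactant at its lowest located minimum. The blind forecast that the 4-pyridyl member would have the lower barrier holds: the barrier in electronic energy above the reactant at its lowest located minimum at ωB97M-V/def2-TZVP//B3LYP-D3(BJ)/def2-SVP in the gas phase for the 4-pyridyl member, 23.7 kcal/mol, is lower than that for the (trimethylsilyl)methyl member, 25.8 kcal/mol. On the size of the gap, the blind forecast of 4.0 kcal/mol for the gap by which the 4-pyridyl member would lie below the other, both barriers taken in electronic energy above the reactant at its lowest located minimum at ωB97M-V/def2-TZVP//B3LYP-D3(BJ)/def2-SVP in the gas phase, came out 1.9 kcal/mol too large, which counts as a hit. In the calculation, the barrier in electronic energy above the reactant at its lowest located minimum at ωB97M-V/def2-TZVP//B3LYP-D3(BJ)/def2-SVP in the gas phase of the (trimethylsilyl)methyl member lies 2.1 kcal/mol above that of the 4-pyridyl member.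

Now the transition states. The group stands on C1. The bonds to ask about are Si5-C1 and then Si5-O2, with the charges on Si5 and C1 beside them. The two members are about the same in the Si5-O2 distance, the Si5-C1 distance, the charge on Si5 and the charge on C1, all at the transition state. At the transition state of the 4-pyridyl member, Si5-C1 and Si5-O2 are about equally far along. On the position along the path, the transition state is central in both members. At O2, the 4-pyridyl member shows a charge of -0.48 e on O2 at the transition state of the 4-pyridyl member, and the (trimethylsilyl)methyl member shows a charge of -0.50 e on O2 at the transition state of the (trimethylsilyl)methyl member.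

Where does the step end? The reaction energy in electronic energy between the separate, relaxed molecules of the two sides at ωB97M-V/def2-TZVP//B3LYP-D3(BJ)/def2-SVP in the gas phase for the 4-pyridyl member, -9.7 kcal/mol, and that for the (trimethylsilyl)methyl member, -9.0 kcal/mol, are about the same.

How far does the difference between the members hang on the level of theory? The barrier in electronic energy above the reactant at its lowest located minimum at B3LYP-D3(BJ)/def2-SVP in the gas phase for the (trimethylsilyl)methyl member, 29.6 kcal/mol, is higher than that for the 4-pyridyl member, 26.4 kcal/mol.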